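Start with what you can read off the drawing: `C/[N:3]=[N+:9](\C)[N-:1]C(=O)C(F)(F)F.Br[C:4]#[CH:6]>>C[N:3]1[N:9](C)[N:1](C(=O)C(F)(F)F)[CH:6]=[C:4]1Br`. Go through the labels with me. N1 bears the formal negative charge and the trifluoroacetyl group, N9 bears the formal positive charge and a methyl group, and N3 bears another methyl group. In the partner, bromine sits on C4 and hydrogen on C6. Now the second molecule, `C/[N:3]=[N+:9](\C)[N-:1]c1ccccc1F`: here a 2-fluorophenyl group stands on N1, and everything else stays as it was. Where does the change sit, then? Directly on an atom that gains a bond. Two bonds form, N1-C6 and N3-C4, and a ring of five atoms closes.

What would you expect from these structures alone? The forecaster reasoned that the trifluoroacetyl carbonyl would draw the lone pair of N1 toward itself. That should leave N1 a weak nucleophile toward C6. Bending N1 toward C6 would also give up that conjugation. The 2-fluorophenyl ring was expected to be only a weak acceptor, leaving N1 nucleophilic. The forecaster assumed that the reaction would rely on the nucleophilic role of N1. The forecaster concluded that the 2-fluorophenyl member would have the lower barrier and attached a size to the gap.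

The level is ωB97M-V/def2-TZVP//B3LYP-D3(BJ)/def2-SVP in the gas phase and the energies are given in electronic energy, unless something else is named; a barrier is counted from the separated molecules. On the order of the two members, the blind forecast that the 2-fluorophenyl member would have the lower barrier does not hold: the barrier in electronic energy above the separated molecules at ωB97M-V/def2-TZVP//B3LYP-D3(BJ)/def2-SVP in the gas phase for the 2-fluorophenyl member, 13.3 kcal/mol, is higher than that for the trifluoroacetyl member, 11.9 kcal/mol. The blind forecast of 5.0 kcal/mol for the gap by which the 2-fluorophenyl member would lie below the other, both barriers taken in electronic energy above the separated molecules at ωB97M-V/def2-TZVP//B3LYP-D3(BJ)/def2-SVP in the gas phase, came out 6.4 kcal/mol too large. Read from one member to the other, the barrier in electronic energy above the separated molecules at ωB97M-V/def2-TZVP//B3LYP-D3(BJ)/def2-SVP in the gas phase of the 2-fluorophenyl member lies 1.4 kcal/mol above that of the trifluoroacetyl member. For comparison, the barrier in electronic energy above the separated molecules at B3LYP-D3(BJ)/def2-SVP in the gas phase for the 2-fluorophenyl member, 9.7 kcal/mol, is higher than that for the trifluoroacetyl member, 5.9 kcal/mol.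

Now look at each transition state, bond by bond. By bond order is meant the Wiberg bond order in the IAO basis, by charge the IAO charge, at B3LYP-D3(BJ)/def2-SVP. The change stands on N1. The next bond to ask about is N1-C6, and beside it N3-C4. N1-C6 and N3-C4 are about equally far along at the transition state of the trifluoroacetyl member, and N3-C4 and N1-C6 are about equally far along at the transition state of the 2-fluorophenyl member. The transition state is early in both members. Here is what the two have in common: the two members are about the same in the share of its change in bond order that N3-C4 has made, the share of its change in bond order that N1-C6 has made and the charge on C4, all at the transition state.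

Where do they differ, then? Ask first where the step ends. The reaction energy in electronic energy between the separate, relaxed molecules of the two sides at ωB97M-V/def2-TZVP//B3LYP-D3(BJ)/def2-SVP in the gas phase for the 2-fluorophenyl member, -62.8 kcal/mol, is higher than that for the trifluoroacetyl member, -66.3 kcal/mol. And the charges? Take N3, two bonds from N1: the charge on N3 at the transition state of the 2-fluorophenyl member, -0.22 e, is more negative than that at the transition state of the trifluoroacetyl member, -0.19 e. Then take C6, the carbon that receives the new bond from N1: the charge on C6 at the transition state of the 2-fluorophenyl member, -0.22 e, is more negative than that at the transition state of the trifluoroacetyl member, -0.18 e.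

Does the charge on C6 go along with the barrier here?

In this pair the lower barrier in electronic energy above the separated molecules at ωB97M-V/def2-TZVP//B3LYP-D3(BJ)/def2-SVP in the gas phase goes with the less negative charge on C6 at the transition state.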